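In `CCOC(=O)c1cccc(-[c:4]2[n:1][s:2][c:3](=O)[o:5]2)c1>>CCOC(=O)c1cccc([C:4]#[N+:1][S-:2])c1.O=[C:3]=[O:5]`, the bonds at stake are C4-O5, S2-C3, C4-N1 and C3-O5. The step drawn here, read from left to right, is a loss of carbon dioxide from a 1,3,4-oxathiazol-2-one to a nitrile sulfide.

The reactant `CCOC(=O)c1cccc(-[c:4]2[n:1][s:2][c:3](=O)[o:5]2)c1` is built from two rings joined by a single carbon-carbon bond: a benzene ring and a five-membered ring whose members run C4, N1, S2, C3, O5 and back to C4. The benzene ring carries an ethyl ester group meta to that link. In the five-membered ring, C4 bears the benzene ring and can be drawn with a double bond to N1. N1 has C4 and S2 as its two neighbours, and S2 has N1 and C3. C3 carries a carbonyl oxygen outside the ring, an atom without a label, and is joined by a single bond to O5. O5 is joined by a single bond to C4, which closes the ring.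

Two ring bonds break, C4-O5 and S2-C3. These two breaks open the ring and cut it into two fragments: one holds C4, N1 and S2, and the other holds C3, O5 and the carbonyl oxygen. In `CCOC(=O)c1cccc([C:4]#[N+:1][S-:2])c1`, C4-N1 rises to a triple bond, N1 bears a formal positive charge, and S2, now the end atom of the chain, bears a formal negative charge. In `O=[C:3]=[O:5]`, C3-O5 rises to a double bond, and C3 bears two double bonds to oxygen. The benzene ring stays on C4, and the ethyl ester group stands on both sides of the arrow as drawn.

Counted from the reactant at its lowest located minimum: electronic energies, gas phase, geometries from B3LYP-D3(BJ)/def2-SVP throughout. -0.2 kcal/mol: by so much this step's barrier moves from B3LYP/def2-SVP, 34.4 kcal/mol, to B3LYP-D3(BJ)/def2-SVP, 34.2 kcal/mol. Eight of ten of the 170 steps of its class computed alike show a move between -0.4 kcal/mol and -0.1 kcal/mol, with a median of -0.2 kcal/mol: this step lies inside that span. Between B3LYP/def2-SVP and B3LYP-D3(BJ)/def2-SVP the class's median move is small, -0.2 kcal/mol: on a next step of this class computed alike it is the allowance that counts: 0.2 kcal/mol around the barrier at B3LYP/def2-SVP with the median added, as in eight of ten or more of these steps. For this step too the sum came within the allowance: 34.2 kcal/mol, 0.0 kcal/mol from its barrier at B3LYP-D3(BJ)/def2-SVP; taken as it is, the barrier at B3LYP/def2-SVP misses that at B3LYP-D3(BJ)/def2-SVP by 0.2 kcal/mol; this step is itself among the 170 steps counted. With the geometries unchanged, a better level, ωB97M-V/def2-TZVP, gives this step a barrier of 42.0 kcal/mol.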